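`CC(=O)[CH:1]=[N+:6]=[N-:3].C[C:5](C1CC1)=[S:7]`

An acetyl group and one hydrogen sit on C1, the diazo carbon, and a methyl group and a cyclopropyl group sit on C5, the thiocarbonyl carbon, in the reaction `CC(=O)[CH:1]=[N+:6]=[N-:3].C[C:5](C1CC1)=[S:7]>>CC(=O)[C@H:1]1[N:6]=[N:3][C@:5](C)(C2CC2)[S:7]1`. As drawn, from left to right, this step is a 1,3-dipolar cycloaddition of a diazo compound to a thiocarbonyl group. The left side holds two molecules. The diazo ketone `CC(=O)[CH:1]=[N+:6]=[N-:3]` has a double bond C1-N6, a formal positive charge on N6 and a formal negative charge on the terminal nitrogen N3. The carbonyl carbon of its acetyl group is joined directly to C1. The thioketone `C[C:5](=[S:7])C1CC1` has its sulfur S7 doubly bonded to C5, and its ring of three carbons is attached to C5 through one ring carbon. The right side holds one molecule, `CC(=O)[C@H:1]1[N:6]=[N:3][C@:5](C)(C2CC2)[S:7]1`, a five-membered ring of C1, N6, N3, C5 and S7 that carries no formal charges. Two bonds are new on the product side: C1-S7 forms between the diazo carbon and the sulfur, and N3-C5 forms between the terminal nitrogen and the thiocarbonyl carbon. C1-N6 drops to a single bond. S7-C5 drops to a single bond. C1 and C5 are stereocentres in the product as drawn, each with four different substituents. One set of geometries, optimised at B3LYP-D3(BJ)/def2-SVP, serves both levels; the comparison is of electronic energies in the gas phase; reaction energies are differences between the separate, relaxed molecules of the two sides. This step's reaction energy reads -18.7 kcal/mol at M06-2X/def2-TZVP and -22.5 kcal/mol at ωB97M-V/def2-TZVP: a shift of -3.8 kcal/mol. In this class, with 71 steps counted, the shift has a median of -3.3 kcal/mol, eight of ten from -4.0 kcal/mol to -2.6 kcal/mol; among those counted, this step lies inside that span. Given a further step of the class, its reaction energy at M06-2X/def2-TZVP less 3.3 kcal/mol stands for the one at ωB97M-V/def2-TZVP, usually to within 0.7 kcal/mol, that span's farthest reach from its median; the margin is on the shift between the two levels alone, not on how accurate either level is. Worked on this step, -18.7 kcal/mol less 3.3 kcal/mol makes -22.0 kcal/mol, where ωB97M-V/def2-TZVP gives -22.5 kcal/mol, a gap of 0.5 kcal/mol, inside the margin.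

How often such an estimate holds was counted on some computed cases of the class; for further cases it may hold less often.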